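We put up what a first glance takes in: `Fc1cccc([C:5]([CH2:7][C:4](=[O:6])[O-:3])=[O:2])c1>>[O:6]=[C:4]=[O:3].Fc1cccc([C:5](=[CH2:7])[O-:2])c1`. The step drawn here, read from left to right, is a loss of carbon dioxide from a beta-keto carboxylate. The forecaster pictured the electron pair of the breaking C4-C7 bond pushed into the neighbouring ketone, with an enolate ending up on C5 and O2.

Let us read the drawing along with that thought. C7 is the methylene carbon between C4 and C5. C4 carries O3 and O6 as a carboxylate, with the negative charge drawn on O3. C5 carries O2 as a ketone, and it also carries the ring with its fluorine. On the right, C4 has left with both of its oxygens as carbon dioxide, the negative charge is drawn on O2, O3-C4 and C7-C5 rise to double bonds and C5-O2 drops to a single bond. C4-C7 is the one bond drawn as breaking.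

Now we follow the forecaster toward a barrier. The forecaster argued that the height would be set by how well the negative charge developing at C7 would spread out. It also reasoned that the carboxylate would have to give up some of its solvation. The forecaster judged the aryl ketone to be the key acceptor, and it reasoned that the fluorinated ring would pull inductively and lower the barrier somewhat. The forecaster guessed a single figure for the barrier from these opposing pulls.

The forecaster judged the whole step to be near balance or somewhat uphill in electronic energy, and it reasoned that this would push the transition state toward the middle. The forecaster pictured C4-C7 stretched at the saddle point, with the carboxylate starting to flatten and C7-C5 shortening toward a double bond. It guessed one length for C4-C7 to go with that central position.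

We turn from the forecast to the calculation, and we begin with the bond that breaks. The optimised structures have C4-C7 measuring 1.56 Å at the reactant end of the path and C4-C7 measuring 2.51 Å at the transition state. The forecast of 2.10 Å for C4-C7 came out 0.41 Å too short.

Next we ask how far each bond has travelled along the path. Charges are IAO charges and bond orders are Wiberg bond orders in the IAO basis, at B3LYP-D3(BJ)/ma-def2-SVP (with p functions on hydrogen). Along the path the bonds change in one stage. The calculation shows C4-C7 with a bond order of 0.15 at the transition state, and C4-C7 has covered 84% of the way to its product bond order. At the carbon dioxide end of the molecule we read O3-C4 with a bond order of 1.84 and O6-C4 with a bond order of 1.84. At the enolate end we read C7-C5 with a bond order of 1.48 and C5-O2 with a bond order of 1.40. The blind forecast that the transition state would be central does not hold: the transition state is late.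

The charges go on the board next. The computed values give C7 with a charge of -0.37 e at the reactant end of the path and C7 with a charge of -0.52 e at the transition state. Beside them we write C4 with a charge of 0.52 e at the reactant end of the path and C4 with a charge of 0.66 e at the transition state.

That leaves the energies. The setting, unless another is named: electronic energy, ωB97X-D/def2-TZVP//B3LYP-D3(BJ)/ma-def2-SVP (with p functions on hydrogen), a conductor-like polarizable continuum model of water, with a barrier measured from the minimum at the reactant end of the path; the geometries were optimised in that medium too. For the overall step the calculation arrives at a reaction energy that comes to 18.6 kcal/mol between the minima at the two ends of the path, in electronic energy at ωB97X-D/def2-TZVP//B3LYP-D3(BJ)/ma-def2-SVP (with p functions on hydrogen) in a conductor-like polarizable continuum model of water. At this level and between these minima, the step is further uphill than the forecaster guessed. On the medium, the barrier, counted from the reactant at its lowest located minimum, rises by 10.5 kcal/mol on the way from the gas phase into a conductor-like polarizable continuum model of water, at B3LYP-D3(BJ)/ma-def2-SVP (with p functions on hydrogen), both on the geometries optimised in a conductor-like polarizable continuum model of water, in electronic energy. Now we come to the height of the climb itself. Keeping the structures of the saddle point and of the minima on both sides as B3LYP-D3(BJ)/ma-def2-SVP (with p functions on hydrogen) gave them, the barrier in electronic energy above the minimum at the reactant end of the path in a conductor-like polarizable continuum model of water is 23.4 kcal/mol at B3LYP-D3(BJ)/ma-def2-SVP (with p functions on hydrogen), 19.1 kcal/mol at B3LYP-D3(BJ)/def2-TZVP, 21.8 kcal/mol at PBE0-D3(BJ)/def2-TZVP, 23.0 kcal/mol at ωB97M-V/def2-TZVP and 22.7 kcal/mol at ωB97X-D/def2-TZVP. The blind forecast of 22.0 kcal/mol for the barrier in electronic energy above the minimum at the reactant end of the path at ωB97X-D/def2-TZVP//B3LYP-D3(BJ)/ma-def2-SVP (with p functions on hydrogen) in a conductor-like polarizable continuum model of water came out 0.7 kcal/mol too low, which counts as a hit.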